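Start with the groups, which you can read straight off the drawing: `C[C:7](=O)[O:6]/[C:8](C)=[CH:3]\[C:5](C1OCCO1)=[O:9]>>C[C:7](=O)[O:9]/[C:5](C1OCCO1)=[CH:3]\[C:8](C)=[O:6]`. On the left, C8 carries a methyl group and the oxygen O6, and O6 carries the acetyl carbon C7, which has a methyl group and a carbonyl oxygen of its own. C8 is joined by a double bond to C3, and C3 bears one hydrogen. Next to C3 stands the ketone carbon C5, with its carbonyl oxygen O9. As drawn, from left to right, this step is a 1,5-shift of an acyl group between the two oxygens of an enol ester of a 1,3-dicarbonyl compound.

What else does C5 carry? It carries a dioxolane ring, attached through the carbon that lies between the two ring oxygens. That ring has five members: this carbon, two oxygens and two methylene groups. None of its bonds changes in this step.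

Now trace the chain O6, C8, C3, C5, O9 as drawn: five atoms, with an oxygen at each end and the acetyl carbon C7 on O6. Which bonds change? O6-C7 breaks and O9-C7 forms, so one bond is lost and one new bond appears, both at C7. Along the chain, C5-C3 rises to a double bond and C8-O6 rises to a double bond. O9-C5 drops to a single bond and C3-C8 drops to a single bond.

And what is new in the product, `C[C:8](=[O:6])/[CH:3]=[C:5](\[O:9][C:7](C)=O)C1OCCO1`? O9 now bears the acetyl group, C5 bears O9 and the dioxolane ring on its new double bond to C3, and C8 is a ketone carbon with its methyl group and O6 as the carbonyl oxygen.

Electronic energies in the gas phase, barriers from the reactant at its lowest located minimum; both levels on geometries from B3LYP-D3(BJ)/def2-SVP. The barrier of this step: 12.6 kcal/mol at B3LYP/def2-SVP; 12.9 kcal/mol at B3LYP-D3(BJ)/def2-SVP; the move, +0.3 kcal/mol. Over 208 steps of the class, computed alike, that change has a median of -0.1 kcal/mol; its middle eight tenths run from -1.8 kcal/mol to +0.3 kcal/mol: this step lies at the upper edge of that span. A small median move, -0.1 kcal/mol: what counts on a next step of this class computed alike is the allowance, 1.7 kcal/mol around the barrier at B3LYP/def2-SVP with the median added: it held in eight of ten or more of these steps. On this step itself 12.6 kcal/mol with the median added gives 12.5 kcal/mol, 0.4 kcal/mol from the 12.9 kcal/mol at B3LYP-D3(BJ)/def2-SVP: within that allowance; without the median added the miss is 0.3 kcal/mol; this step is one of the 208 steps counted.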